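The ring of four atoms in which the bonds change at the saddle point of `C[NH:3][C:4]#N.C[C:7](C)=[CH:8]N>>C[C:7](C)([C:4]#N)[CH:8](N)[NH:3]C` is N3, C4, C7 and C8. I start with what the drawing tells me. On the left, N3 carries a methyl group and a hydrogen, and it is bonded to C4, the carbon of the cyano group. The partner has a double bond between C7 and C8, with two methyl groups on C7 and an amino group on C8. On the right, the cyano group stands on C7, while C8 carries the amino group and N3 with its methyl group. So C4-C7 forms, N3-C8 forms, N3-C4 breaks, and C7-C8 drops to a single bond.

As someone who makes molecules, I want a number for the price of this exchange, and I want to see how that number depends on the level of theory quoted. The saddle point and the minima on both sides were optimised at B3LYP-D3(BJ)/def2-SVP, and every other level here is a single point on those geometries. How high is the barrier at the geometry's own level? What does the dispersion term contribute? What do two further levels give for this same saddle point?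

Unless something else is named, an energy here is an electronic energy at B3LYP-D3(BJ)/def2-SVP in the gas phase, and a barrier is counted from the separated molecules. The calculation puts this step at a 37.2 kcal/mol barrier in electronic energy above the separated molecules at B3LYP-D3(BJ)/def2-SVP in the gas phase. Next in line is the same level with the dispersion term left out, which comes to a 45.2 kcal/mol barrier in electronic energy above the separated molecules at B3LYP/def2-SVP//B3LYP-D3(BJ)/def2-SVP in the gas phase. At B3LYP-D3(BJ)/def2-SVP, in electronic energy, the D3(BJ) dispersion term lowers the barrier, counted from the separated molecules, by 8.1 kcal/mol.

Now for the two remaining levels. A single point on the same structures yields a 44.3 kcal/mol barrier in electronic energy above the separated molecules at M06-2X/def2-TZVP//B3LYP-D3(BJ)/def2-SVP in the gas phase. In electronic energy in the gas phase, the change from B3LYP-D3(BJ)/def2-SVP to M06-2X/def2-TZVP//B3LYP-D3(BJ)/def2-SVP raises the barrier, counted from the separated molecules, by 7.1 kcal/mol. The last single point yields a 41.8 kcal/mol barrier in electronic energy above the separated molecules at ωB97M-V/def2-TZVP//B3LYP-D3(BJ)/def2-SVP in the gas phase. In electronic energy in the gas phase, the change from B3LYP-D3(BJ)/def2-SVP to ωB97M-V/def2-TZVP//B3LYP-D3(BJ)/def2-SVP raises the barrier, counted from the separated molecules, by 4.6 kcal/mol.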